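Start with me at the reactant end of the path, where the two partners stand as drawn: `CC(=O)c1ccc[nH:1][c:2]1=[O:9].[OH2:5]>>CC(=O)c1ccc[n:1][c:2]1[OH:9].[OH2:5]`. On the left you have a six-membered ring in which N1 carries the hydrogen H1. Its neighbour C2 carries O9 as a carbonyl oxygen, and the other ring carbon bonded to C2 bears an acetyl group. The second partner is one water molecule, with O5 and its hydrogen H5. As drawn, from left to right, this step is a tautomerisation by a 1,3-proton shift over one relay molecule.

Now read the drawing for what has to change. Two bonds form, H1-O5 and O9-H5, and two break, H1-N1 and O5-H5, so H1 passes from N1 to O5, and H5 passes from O5 to O9. C2-O9 drops to a single bond, and on the right you see O9 as a hydroxyl oxygen on C2. The water molecule on the right holds H1 in place of H5.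

For every energy you meet from here on, barriers are counted from the complex of the two partners; unless something else is named they are given in electronic energy, in a conductor-like polarizable continuum model of water, at B3LYP-D3(BJ)/ma-def2-SVP (with p functions on hydrogen); the geometries were optimised in that medium too. As for how far a bond has come, the bond orders are of Wiberg's kind, in the IAO basis.

Now look at H1 and H5 and the four bonds around them: once 6% of the stretch of the path in which the bonds change lies behind, the electronic energy at B3LYP-D3(BJ)/ma-def2-SVP (with p functions on hydrogen) in a conductor-like polarizable continuum model of water has come to 1.6 kcal/mol above the complex of the two partners; H1-O5 measures 1.73 Å (bond order 0.11), O9-H5 measures 1.66 Å (0.14), H1-N1 measures 1.04 Å (0.77), O5-H5 measures 0.99 Å (0.73).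

Where does the transition state lie? 55% of the stretch of the path in which the bonds change lies before the transition state. Judged by how far the bond changes have come at the transition state, 54% on average (under 40% early, over 60% late), the transition state is central; the per cent of the stretch says where it lies on the way, which is another measure.

How high is the climb? The calculation gives a barrier of 16.2 kcal/mol at B3LYP-D3(BJ)/ma-def2-SVP (with p functions on hydrogen) in a conductor-like polarizable continuum model of water, in electronic energy, above the complex of the two partners. Beside it stands a barrier of 17.0 kcal/mol at ωB97M-V/def2-TZVP//B3LYP-D3(BJ)/ma-def2-SVP (with p functions on hydrogen) in a conductor-like polarizable continuum model of water, in electronic energy, above the complex of the two partners.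

At the transition state, how do you rank O9-H5 against H1-O5, and O5-H5 against H1-N1? At the transition state, O9-H5 and H1-O5 are about equally far along, and O5-H5 and H1-N1 are about equally far along at the transition state.

And along the path, do these bonds change together or one after the other? Along the path O9-H5 and H1-O5 change together, and along the path O5-H5 and H1-N1 change together. Along the path the bonds change in one stage.

Now read the same four bonds on H1 and H5 once more: once 99% of the stretch of the path in which the bonds change lies behind, the electronic energy at B3LYP-D3(BJ)/ma-def2-SVP (with p functions on hydrogen) in a conductor-like polarizable continuum model of water has come to 7.2 kcal/mol above the complex of the two partners; H1-O5 measures 1.00 Å (bond order 0.71), O9-H5 measures 1.00 Å (0.70), H1-N1 measures 1.72 Å (0.16), O5-H5 measures 1.64 Å (0.16).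

For the step as a whole you get a 6.5 kcal/mol reaction energy at B3LYP-D3(BJ)/ma-def2-SVP (with p functions on hydrogen) in a conductor-like polarizable continuum model of water, in electronic energy, between the minima at the two ends of the path.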